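Two bridged lactones differ in one group: `CC(=O)N[C@@]1(C)C[C@@H:6]2[CH:3]=[CH:4][C@H:5]1[C:1](=O)[O:2]2` and `CC1(C)C[C@H:6]2[CH:3]=[CH:4][C@@H:5]1[C:1](=O)[O:2]2`. Each holds a six-membered carbon ring, spanned by a lactone bridge. C1 is the carbonyl carbon of that bridge and O2 its ring oxygen. C1 is bonded to the bridgehead C5, and O2 to the bridgehead C6. Next to C5 stands a quaternary carbon that bears a methyl group and the group that varies: acetamido in the first molecule, a second methyl in the other. That quaternary carbon is no reacting atom; the change sits next to one.

What happens to these molecules? The step as drawn for the acetamido member is `CC(=O)N[C@@]1(C)C[C@@H:6]2[CH:3]=[CH:4][C@H:5]1[C:1](=O)[O:2]2>>O=[C:1]=[O:2].CC(=O)N[C@@]1(C)C[CH:6]=[CH:3][CH:4]=[CH:5]1`. C5-C1 and C6-O2 break, and carbon dioxide leaves a cyclohexadiene behind. C4-C3 drops to a single bond, while C5-C4, C3-C6 and C1-O2 each rise to a double bond.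

What should the change do to the barrier? The forecaster reasoned that the methyl group would stay electronically quiet. It expected the acetamido group to withdraw electron density from C5. The forecaster pictured C5 with some cationic character in the transition state, and it thought that this withdrawal would destabilize that state. It expected the amide hydrogen to form a contact with the lactone oxygens in the reactant. The forecaster reasoned that this contact would weaken in the transition state. The forecaster concluded that the methyl member would have the lower barrier, and it put a figure on the gap.

Energies are given in electronic energy at ωB97M-V/def2-TZVP//B3LYP-D3(BJ)/def2-SVP in the gas phase and a barrier is counted from the minimum at the reactant end of the path, unless something else is named. As to the order of the two members, the blind forecast that the methyl member would have the lower barrier does not hold: the barrier in electronic energy above the minimum at the reactant end of the path at ωB97M-V/def2-TZVP//B3LYP-D3(BJ)/def2-SVP in the gas phase for the acetamido member, 36.6 kcal/mol, is lower than that for the methyl member, 38.1 kcal/mol. On the gap, the blind forecast of 1.5 kcal/mol for the gap by which the methyl member would lie below the other, both barriers taken in electronic energy above the minimum at the reactant end of the path at ωB97M-V/def2-TZVP//B3LYP-D3(BJ)/def2-SVP in the gas phase, came out 3.0 kcal/mol too large. In the calculation, going from one member to the other, the barrier in electronic energy above the minimum at the reactant end of the path at ωB97M-V/def2-TZVP//B3LYP-D3(BJ)/def2-SVP in the gas phase of the acetamido member lies 1.5 kcal/mol below that of the methyl member.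

How far has each breaking bond come at the transition state? By bond order is meant the Wiberg bond order in the IAO basis, by charge the IAO charge, at B3LYP-D3(BJ)/def2-SVP. The varied group stands next to C5. The first bond to ask about is therefore the one at that atom, C5-C1, set beside C6-O2 at the other bridgehead. C6-O2 is further along than C5-C1 at the transition state of the acetamido member. For the methyl member, at the transition state of the methyl member, C5-C1 is less advanced than C6-O2.

Where on the path does that point stand, and how do the two members compare there? The transition state is central in both members. Across the reacting atoms, the two members are about the same in the mean share of their change in bond order that the two breaking bonds have made, the charge on C5, the charge on C6, the charge on O2, the charge on C1 and the synchronicity, all at the transition state.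

Where does the step end? The reaction energy in electronic energy between the minima at the two ends of the path at ωB97M-V/def2-TZVP//B3LYP-D3(BJ)/def2-SVP in the gas phase for the methyl member, -4.3 kcal/mol, and that for the acetamido member, -3.6 kcal/mol, are about the same.

A second pair of barriers comes from the level of the geometries. The acetamido member shows a 29.5 kcal/mol barrier in electronic energy above the minimum at the reactant end of the path at B3LYP-D3(BJ)/def2-SVP in the gas phase for the acetamido member. The methyl member shows a 31.4 kcal/mol barrier in electronic energy above the minimum at the reactant end of the path at B3LYP-D3(BJ)/def2-SVP in the gas phase for the methyl member.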